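`CO[C:7](=[O:9])[CH-:3][N+:8]#[C:1]c1ccc(F)cc1>>CO[c:7]1[o:9][c:1](-c2ccc(F)cc2)[n:8][cH:3]1`

`COc1ccc([C:1]#[N+:8][CH-:3][C:7](OC)=[O:9])cc1>>COc1ccc(-[c:1]2[o:9][c:7](OC)[cH:3][n:8]2)cc1`

The pair shown is made of two reactions of a single class: each time, from left to right as drawn, a ring closure of a C-acyl nitrile ylide to an oxazole.

Both reactions share one core, and the reacting atoms carry the same labels in each: C1, N8, C3, C7 and O9. In the 4-fluorophenyl member and the 4-methoxyphenyl member alike, the left-hand side is one open-chain molecule. An aryl ring stands on C1, and C1 is triple-bonded to N8, which bears the formal positive charge. N8 is bonded to C3, which carries one hydrogen and the formal negative charge. C3 is joined to C7, the carbonyl carbon of a methyl ester, and O9 is the carbonyl oxygen of that ester.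

The right-hand side is again one molecule, a neutral oxazole with a five-membered ring. Going round that ring, one meets C1, N8, C3, C7 and O9. The new bond is C1-O9, which forms and closes the ring. C1-N8 drops to a double bond. C7-O9 drops to a single bond, and C3-C7 rises to a double bond. The two formal charges are gone.

The one group changed is the substituent on the aryl ring: fluorine in the 4-fluorophenyl member, a methoxy group in the 4-methoxyphenyl member. On both sides of each reaction, the aryl ring is the direct neighbour of C1, and the changed substituent stands further off, on the ring carbon opposite the one bonded to C1.

What is compared throughout is the electronic reaction energy at B3LYP-D3(BJ)/def2-SVP; reaction energies are ranked with their signs, the more negative being the lower, and not ranked at 1.0 kcal/mol or less apart; one definition serves both members: right-hand side less left-hand side, taken between the reactant and the product, each at its lowest located minimum; reactants and products keep their gas-phase structures, and the solvent model is applied to these in a single-point calculation.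

The reaction energies in the gas phase are -24.0 kcal/mol (the 4-fluorophenyl member) and -21.5 kcal/mol (the 4-methoxyphenyl member): a difference of 2.5 kcal/mol, and the 4-fluorophenyl member lies lower.

The 4-fluorophenyl member's reaction energy in a conductor-like polarizable continuum model of acetonitrile amounts to -23.1 kcal/mol, the 4-methoxyphenyl member's to -19.8 kcal/mol; the two differ by 3.3 kcal/mol, with the 4-fluorophenyl member the lower.

The difference, the 4-methoxyphenyl member's reaction energy less the 4-fluorophenyl member's, is what a formal exchange would cost or give: the 4-methoxyphenyl member's reaction forwards together with the 4-fluorophenyl member's backwards.

On going from the gas phase to the conductor-like model of acetonitrile the reaction energy of the 4-fluorophenyl member shifts by +0.9 kcal/mol, the one of the 4-methoxyphenyl member by +1.7 kcal/mol; the difference reads +2.5 kcal/mol in the gas phase and +3.3 kcal/mol in the conductor-like model of acetonitrile and so changes by 0.8 kcal/mol.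

Within the class (40 counted pairs from 41 reactions), 0.6 kcal/mol is the median size of a difference's change, 1.2 kcal/mol that of a reaction energy's shift; in eight pairs out of ten the change is 0.8 kcal/mol or less; a lower member can be named in the gas phase in 29 pairs: in the conductor-like model of acetonitrile the same member is lower in 26, the other in none, and the call is too close in 3; this pair was itself counted for the class.

For a pair of the class that was not counted, estimate the difference in the conductor-like model of acetonitrile by the one in the gas phase; eight times out of ten the two lie within 0.8 kcal/mol; the ranking is kept in 26 of 29 ranked pairs; single reaction energies are shifted at least twice as much, 1.2 kcal/mol against 0.6 kcal/mol in the median; the accuracy of the continuum model is not what these counts test.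

This pair's own difference changes by 0.8 kcal/mol between the two settings, within the rule's 0.8 kcal/mol; and the 4-fluorophenyl member keeps the lower reaction energy from the gas phase to the conductor-like model of acetonitrile.

How often such an estimate holds was counted on some computed cases of the class; for further cases it may hold less often.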